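Which bonds have to be made and broken when `C[C:5]1=[C:9](c2cccc([N+](=O)[O-])c2)[N:8](C)[C:7](=[O:3])[C:1]1=O>>C[C:5](/[C:9](c1cccc([N+](=O)[O-])c1)=[N:8]/C)=[C:1]=O.[C-:7]#[O+:3]` runs from left to right?

As drawn, from left to right, this step is a loss of carbon monoxide from a pyrrole-2,3-dione to an imidoylketene.

Two bonds break: N8-C7 and C7-C1. No link between two previously unconnected atoms forms anywhere in this step. The other four bonds on the list, N8-C9, C7-O3, C1-C5 and C5-C9, remain between the same atoms and change their order.

Now look at the atoms that carry these bonds. The reactant `C[C:5]1=[C:9](c2cccc([N+](=O)[O-])c2)[N:8](C)[C:7](=[O:3])[C:1]1=O` holds a five-membered ring of N8, C7, C1, C5 and C9. C7 and C1 are bonded to each other, and each carries a carbonyl oxygen: O3 on C7, and an unlabelled oxygen on C1. N8 carries a methyl group and is bonded to both C7 and C9. C5 carries a second methyl group. C9 carries a phenyl ring with a nitro group meta to C9. C5 and C9 share the one carbon-carbon double bond of the ring.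

Start with C7. Once N8-C7 and C7-C1 have broken, C7 keeps O3 as its one partner and departs as carbon monoxide, `[C-:7]#[O+:3]`. C7-O3 is drawn double in the ring and triple in this product, with a formal negative charge on C7 and a formal positive charge on O3.

The ring is gone, and N8, C9, C5 and C1 now form an open chain in `C/[N:8]=[C:9](/[C:5](C)=[C:1]=O)c1cccc([N+](=O)[O-])c1`. At one end, C1-C5 rises to a double bond, and C1, still holding its oxygen, bears two double bonds: this is the ketene. In the middle, C5-C9 drops to a single bond, and C5 keeps its methyl group. At the other end, N8-C9 rises to a double bond, which makes the imine, with the nitrophenyl ring on C9 and the methyl group on N8.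

Counted from the reactant at its lowest located minimum; in this class one molecule passes through the saddle point; all at B3LYP-D3(BJ)/def2-SVP, geometries and harmonic frequencies too, as an ideal gas at 298.15 K and 1 atm.

The Gibbs free energy of activation is the electronic barrier plus the changes in zero-point energy and thermal enthalpy, plus the entropy term, which is minus the temperature times the change in entropy.

50.0 kcal/mol in electronic energy, 45.0 kcal/mol in free energy: a correction of -5.0 kcal/mol.

By itself the entropy term is -2.3 kcal/mol: on one molecule's way to the saddle point, translation and nearly all rotation stay as they were.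

176 reactions of the class are counted: their median correction is -4.8 kcal/mol, and four of five run from -5.5 kcal/mol to -4.2 kcal/mol; here it lies inside that range.

Among these reactions a correction of -4.8 kcal/mol brought the electronic barrier to the one in free energy, within a margin of 0.7 kcal/mol, in at least four cases in five.

50.0 kcal/mol less 4.8 kcal/mol leaves 45.2 kcal/mol; computed: 45.0 kcal/mol; the gap, 0.2 kcal/mol, lies inside the margin.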